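I begin at the reactant end, with every bond still as drawn. Here is the step: `O=[N+]([O-])c1cccc([C:5](=O)[O:1][N-:2][C:8](=O)[CH3:6])c1>>O=[C:8]=[N:2][CH3:6].O=[N+]([O-])c1cccc([C:5](=O)[O-:1])c1`. As drawn, from left to right, this step is a Lossen rearrangement of an O-acyl hydroxamate anion to an isocyanate and a carboxylate ion.

I read the left side atom by atom. A six-membered ring carries a nitro group and, one ring carbon away from it, the carbon C5. C5 has a carbonyl oxygen and a single bond to O1. O1 is bonded to N2. N2 carries the negative charge and is bonded to C8. C8 has its own carbonyl oxygen and the methyl carbon C6.

Now the right side. C6 sits on N2. C8 stands between N2 and its oxygen, with a double bond on each side. O1 has stayed on C5, and that group is now a carboxylate ion, separate from the rest. I have two molecules where I had one anion.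

I list what must happen. C6-N2 forms. C6-C8 breaks. N2-O1 breaks. The methyl carbon C6 moves from C8 to N2, and the ring with C5 and O1 leaves.

Those three bonds are what I follow. I want the place of the saddle point, its height and the order of events.

I set my terms now. What follows is electronic energy at B3LYP-D3(BJ)/ma-def2-SVP (with p functions on hydrogen) in a conductor-like polarizable continuum model of water wherever nothing else is named, with each barrier counted from the minimum at the reactant end of the path; the geometries were optimised in that medium too. By bond order is meant the Wiberg bond order in the IAO basis, by charge the IAO charge.

I look at N2, the atom that holds O1 on the left and C6 on the right. In the calculation, at 23% of the stretch of the path in which the bonds change the electronic energy at B3LYP-D3(BJ)/ma-def2-SVP (with p functions on hydrogen) in a conductor-like polarizable continuum model of water is 19.6 kcal/mol above the minimum at the reactant end of the path, with C6-N2 at 2.21 Å (bond order 0.10), C6-C8 at 1.58 Å (0.86), N2-O1 at 1.92 Å (0.57).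

Where does the transition state lie? The transition state lies at 44% of the stretch of the path in which the bonds change. How far have the bonds come there? Judged by how far the bond changes have come at the transition state, 49% on average (under 40% early, over 60% late), the transition state is central; the per cent of the stretch says where it lies on the way, which is another measure. How high is the barrier? The climb comes out as a barrier in electronic energy above the minimum at the reactant end of the path at B3LYP-D3(BJ)/ma-def2-SVP (with p functions on hydrogen) in a conductor-like polarizable continuum model of water that comes to 26.3 kcal/mol. Beside it stands a barrier in electronic energy above the minimum at the reactant end of the path at ωB97M-V/def2-TZVP//B3LYP-D3(BJ)/ma-def2-SVP (with p functions on hydrogen) in a conductor-like polarizable continuum model of water that comes to 27.7 kcal/mol.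

Do the bonds change together or one after the other? Along the path C6-N2 lags behind N2-O1. Along the path N2-O1 changes before C6-C8. Along the path the bonds change in one stage.

I turn to C6 again, the carbon that C8 holds on the left and N2 holds on the right. Then at 50% of the stretch of the path in which the bonds change the electronic energy at B3LYP-D3(BJ)/ma-def2-SVP (with p functions on hydrogen) in a conductor-like polarizable continuum model of water is 25.4 kcal/mol above the minimum at the reactant end of the path, with C6-N2 at 1.97 Å (bond order 0.42), C6-C8 at 1.75 Å (0.49), N2-O1 at 2.25 Å (0.14).

The point at 50% of that stretch is not the path's end: its energy stands 63.1 kcal/mol above the minimum at the product end of the path. The step as a whole has a reaction energy in electronic energy between the minima at the two ends of the path at B3LYP-D3(BJ)/ma-def2-SVP (with p functions on hydrogen) in a conductor-like polarizable continuum model of water that comes to -37.7 kcal/mol.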